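`C[CH:3]=[N+:4]=[N-:6].CS[CH:9]=[CH2:7]`

The bonds to make are C3-C7 and N6-C9 in `C[CH:3]=[N+:4]=[N-:6].CS[CH:9]=[CH2:7]>>CS[C@@H:9]1[N:6]=[N:4][C@H:3](C)[CH2:7]1`. As drawn, from left to right, this step is a 1,3-dipolar cycloaddition of a diazo compound to an alkene. C3-N4 drops to a single bond, and C7-C9 drops to a single bond. The left-hand reactant is diazoethane: C3 carries a methyl group and one hydrogen and is doubly bonded to the inner nitrogen N4, which bears a formal positive charge, and the end nitrogen N6 bears a formal negative charge. The other reactant is methyl vinyl sulfide: C7 is a terminal methylene carbon, and C9 carries one hydrogen and the methylthio group, attached through sulfur. The right-hand side is one neutral molecule, a five-membered ring of C3, N4, N6, C9 and C7 with its two nitrogens joined by a double bond. It is drawn as a single stereoisomer, with stereocentres at C3 and C9. The comparison is of electronic energies in the gas phase; one set of geometries, optimised at B3LYP-D3(BJ)/def2-SVP, serves both levels; reaction energies are differences between the separate, relaxed molecules of the two sides. This step's reaction energy reads -38.3 kcal/mol at M06-2X/def2-TZVP and -42.0 kcal/mol at ωB97M-V/def2-TZVP; that is a shift of -3.7 kcal/mol. Within the class, over 719 counted steps, the median shift is -4.3 kcal/mol and eight of ten fall between -4.9 kcal/mol and -3.6 kcal/mol; this step, one of those counted, lies inside that span. As to a further step of the class, the class's rule gives its reaction energy at ωB97M-V/def2-TZVP as the one at M06-2X/def2-TZVP less 4.3 kcal/mol, allowing 0.7 kcal/mol, that span's farthest reach from its median; it is the shift's spread that the margin measures: how near either level comes to the true value is another matter. Applied to this step, the rule turns -38.3 kcal/mol into -42.6 kcal/mol (less 4.3 kcal/mol); the calculation at ωB97M-V/def2-TZVP has -42.0 kcal/mol; 0.6 kcal/mol apart, inside the margin.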